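What the forecaster could see was the drawing of the reaction, the bonds that change, the level, the medium and the question put to it. What it could not see was any number from the calculation. The reaction as drawn is `[BH3-:3][NH3+:8].CCC[N:7]=[C:1](C)C>>[BH2:3][NH2:8].CCC[NH:7][CH:1](C)C`. The step drawn here, read from left to right, is a transfer of two hydrogens from an amine borane to an imine. Partner A is `[BH3-:3][NH3+:8]`, which bears B3, H3, H8 and N8, and partner B is `CCC[N:7]=[C:1](C)C`, which bears C1 and N7.

What changes in the drawing? H8 leaves N8 and attaches to N7, and H3 leaves B3 and attaches to C1. So two bonds form, H8-N7 and H3-C1, and two break, H8-N8 and B3-H3. C1-N7 drops to a single bond. C1 carries two methyl groups, and N7 carries a propyl group.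

What should these transfers cost, to somebody who sees only this drawing? The forecaster reasoned that the hydrogens on boron should be hydridic. It reasoned that the hydrogens on nitrogen should be protic. The forecaster expected the two transfers to reinforce each other. The two methyl groups on C1 should make that carbon somewhat less eager to accept hydride. The forecaster judged that these effects should balance in one figure for the barrier above the complex of the two partners.

And what look should the transition state have? The forecaster expected B3-H3 to be clearly stretched and still unbroken. It expected H3-C1 to be still long. The forecaster thought the two should be of similar length. It concluded that bond breaking and bond forming should be in balance. That balance should place the transition state in the middle of the path.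

How high is the barrier, then, and which partner pays for it? Energies enter here, and unless something else is named, an energy here is an electronic energy at ωB97M-V/def2-TZVP on geometries from B3LYP-D3(BJ)/def2-SVP in the gas phase, and a barrier is counted from the complex of the two partners. The cost of deforming the two partners can be set against what they gain from each other. The 37.9 kcal/mol of electronic energy to distort partner A, the 6.9 kcal/mol of electronic energy to distort partner B and the electronic interaction energy of -41.0 kcal/mol between them add up to the barrier of 3.8 kcal/mol in electronic energy above the separated molecules at B3LYP-D3(BJ)/def2-SVP in the gas phase. The electronic distortion energy of partner A at B3LYP-D3(BJ)/def2-SVP in the gas phase, 37.9 kcal/mol, is larger than that of partner B, 6.9 kcal/mol. The height of this step in the calculation is a barrier of 22.2 kcal/mol in electronic energy above the complex of the two partners at ωB97M-V/def2-TZVP//B3LYP-D3(BJ)/def2-SVP in the gas phase. The blind forecast of 22.0 kcal/mol for the barrier in electronic energy above the complex of the two partners at ωB97M-V/def2-TZVP//B3LYP-D3(BJ)/def2-SVP in the gas phase came out 0.2 kcal/mol too low, which counts as a hit. The step closes with a reaction energy in electronic energy between the minima at the two ends of the path at ωB97M-V/def2-TZVP//B3LYP-D3(BJ)/def2-SVP in the gas phase that comes to -18.1 kcal/mol.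

What lengths does the optimised structure have? On the boron side, the path starts with B3-H3 measuring 1.23 Å at the reactant end of the path. The same bond then stands as B3-H3 measuring 1.31 Å at the transition state. The forecast of 1.40 Å for B3-H3 came out 0.09 Å too long, which counts as a hit. On the carbon side, the path ends with H3-C1 measuring 1.11 Å at the product end of the path. Set against that stands H3-C1 measuring 1.71 Å at the transition state. The forecast of 1.45 Å for H3-C1 came out 0.26 Å too short. On the nitrogen side, the path starts with H8-N8 measuring 1.05 Å at the reactant end of the path and ends with H8-N7 measuring 1.02 Å at the product end of the path. Between those ends lie H8-N8 measuring 1.35 Å at the transition state and H8-N7 measuring 1.24 Å.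

Which way does charge move? Charges and bond orders enter now, and bond orders are Wiberg bond orders in the IAO basis and charges are IAO charges, at B3LYP-D3(BJ)/def2-SVP. For the frontier orbitals of the two partners, the gap from the HOMO of partner A to the LUMO of partner B at B3LYP-D3(BJ)/def2-SVP, 7.5 eV, is larger than the gap from the HOMO of partner B to the LUMO of partner A at B3LYP-D3(BJ)/def2-SVP, 6.6 eV. Partner B has given up 0.10 e of charge at the transition state, and partner A has taken up 0.10 e of charge at the transition state.

How far along are the four bonds at the transition state? Take H8, the hydrogen between N8 and N7. The structure has a bond order of 0.50 for H8-N7 at the transition state and a bond order of 0.41 for H8-N8. H8-N7 has covered 49% of the way to its product bond order, and H8-N8 has covered 49% of the way to its product bond order. Then take H3, the hydrogen between B3 and C1. Here the structure has a bond order of 0.21 for H3-C1 and a bond order of 0.71 for B3-H3. H3-C1 has covered 23% of the way to its product bond order, and B3-H3 has covered 27% of the way to its product bond order. The four forming and breaking bonds have made 37% of their change in bond order on average. The blind forecast that the transition state would be central does not hold: the saddle point is early.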